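`CC(C)(C)[C:2]#[N+:9][CH2-:5].CO[C:4]#[CH:6]>>CO[C:4]1=[CH:6][CH2:5][N:9]=[C:2]1C(C)(C)C`

`C[C:2]#[N+:9][CH2-:5].CO[C:4]#[CH:6]>>CO[C:4]1=[CH:6][CH2:5][N:9]=[C:2]1C`

Each of the two reactions drawn here, read from left to right, is a 1,3-dipolar cycloaddition of a nitrile ylide to an alkyne.

The alkyne is the same in the tert-butyl member and the methyl member: `[CH:6]#[C:4]OC`, a terminal alkyne whose carbon C4 carries a methoxy group and whose carbon C6 carries a hydrogen. The nitrile ylide of each member has C2, N9 and C5 as its reacting chain: C2 is joined to N9 by a triple bond as drawn, N9 bears the formal positive charge, and C5 is a methylene end with the formal negative charge. In both members two new bonds form: C2-C4 joins the nitrile carbon of the ylide to the methoxy-bearing alkyne carbon, and C5-C6 joins the methylene end to the terminal alkyne carbon. No bond breaks as drawn; C4-C6, triple in the alkyne, is drawn double in the product. The one group that is changed stands on C2: a tert-butyl group in the tert-butyl member, a methyl group in the methyl member. It is attached directly to an atom that gains a bond. Each product is a five-membered ring of C2, C4, C6, C5 and N9 that holds a carbon-nitrogen double bond at C2 and carries the methoxy group on C4 and the changed group on C2, with C5 as its methylene carbon.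

The barriers are given in electronic energy, in the gas phase; at 1.0 kcal/mol or less a gap counts as too close to call; a barrier means, for both members, the height above the separated molecules; the energies at both levels rest on the geometries optimised at B3LYP-D3(BJ)/def2-SVP.

The tert-butyl member comes to a barrier of 8.5 kcal/mol at B3LYP/def2-SVP, the methyl member to one of 9.2 kcal/mol; at 0.7 kcal/mol apart the two are too close to call.

At B3LYP-D3(BJ)/def2-SVP, the tert-butyl member has a barrier of 2.6 kcal/mol and the methyl member one of 4.4 kcal/mol; the tert-butyl member's is the lower by 1.8 kcal/mol.

Between B3LYP/def2-SVP and B3LYP-D3(BJ)/def2-SVP the two barriers move by -5.9 kcal/mol (the tert-butyl member) and -4.8 kcal/mol (the methyl member): the gap (the methyl member's barrier less the tert-butyl member's) goes from +0.7 kcal/mol to +1.8 kcal/mol and so moves by 1.1 kcal/mol.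

Taking the counted pairs of the class together, 260 pairs of 262 reactions, the sizes of the moves have these medians: 6.0 kcal/mol for a barrier, 0.7 kcal/mol for a gap; for eight of ten gaps the move is 2.0 kcal/mol or less; of the 144 pairs with a called gap at B3LYP/def2-SVP the order is the same at B3LYP-D3(BJ)/def2-SVP for 109, the other way round for 15 and too close to call for 20; this pair is one of those counted.

If a further pair of this class is in question, what the gap is at B3LYP/def2-SVP serves as the estimate at B3LYP-D3(BJ)/def2-SVP, and eight of ten stay within 2.0 kcal/mol of that; against a gap's 0.7 kcal/mol, a barrier's own median move is 6.0 kcal/mol: twice as much or more; these numbers are on the change of level alone, not on how true either level is.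

Worked on this pair: a move of 1.1 kcal/mol, within the allowance of 2.0 kcal/mol; too close to call at B3LYP/def2-SVP, the pair's order is called at B3LYP-D3(BJ)/def2-SVP: the tert-butyl member has the lower barrier.

How often such an estimate holds was counted on some computed cases of the class; for further cases it may hold less often.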